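`C[C:1]1=[CH:2][C:8](=O)[C@@H:5]1c1ccncc1`

Student: Which bonds have to be made and broken in this step, and between which atoms?

Tutor: The bonds to look for lie between the labelled carbons C1, C2, C5 and C8 of the reaction as drawn, `C[C:1]1=[CH:2][C:8](=O)[C@@H:5]1c1ccncc1>>C/[C:1]([CH:2]=[C:8]=O)=[CH:5]/c1ccncc1`. The step drawn here, read from left to right, is an electrocyclic ring opening of a cyclobutenone to a vinylketene. On the left, C1, C2, C8 and C5 make up a four-membered ring, with a double bond between C1 and C2 and a carbonyl oxygen on C8. C8-C5 breaks, and this is the one bond that is lost. No new connection between atoms appears on the right: what is new there are second bonds between atoms already joined. C1-C5 rises to a double bond, C2-C8 rises to a double bond, and C1-C2 drops to a single bond. The product is an open chain running from C5 through C1, C2 and C8 to the oxygen, and C8 carries two double bonds, one to C2 and one to the oxygen. C1 bears a methyl group, C2 one hydrogen, and C5 one hydrogen and a pyridine ring, joined through the ring carbon opposite the nitrogen. C5 is a stereocentre on the left; on the right, the pyridine ring and the methyl group are drawn on opposite sides of the double bond.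

Electronic energies in the gas phase are used throughout; the two levels differ in how the energy is computed, not in the structures: the geometries are those of B3LYP-D3(BJ)/def2-SVP; by reaction energy is meant the difference between the minima at the two ends of the path. From B3LYP-D3(BJ)/def2-SVP to B3LYP-D3(BJ)/def2-TZVP this step's reaction energy goes from -2.0 kcal/mol to -4.1 kcal/mol: a shift of -2.1 kcal/mol. Within the class, over 127 counted steps, the shift has its median at -1.7 kcal/mol; -2.2 kcal/mol to -1.0 kcal/mol holds eight of ten; this step is among those counted and lies inside that span. As to a further step of the class, take 1.7 kcal/mol off its reaction energy at B3LYP-D3(BJ)/def2-SVP to estimate the one at B3LYP-D3(BJ)/def2-TZVP, with a margin of 0.7 kcal/mol, as far as that span reaches from the median; the margin is on the shift between the two levels alone, not on how accurate either level is. On this step: -2.0 kcal/mol less 1.7 kcal/mol gives -3.7 kcal/mol; the value computed at B3LYP-D3(BJ)/def2-TZVP is -4.1 kcal/mol; the difference, 0.4 kcal/mol, is inside the margin; if the 1.7 kcal/mol is left out, the gap comes to 2.1 kcal/mol.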